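Which bonds have to be made and broken in `C[C@@H:2]1[O:4][CH:6]=[C:9]1c1ncco1>>C/[CH:2]=[C:9](\c1ncco1)[CH:6]=[O:4]`? O4-C2 breaks. O4-C6 rises to a double bond, C9-C2 rises to a double bond, and C6-C9 drops to a single bond. The reactant holds a four-membered ring of one oxygen and three carbons, with the methyl group on C2 and the oxazole ring on C9. The product is an open chain in which C6 carries the carbonyl oxygen O4, C9 keeps the oxazole ring and C2 keeps the methyl group.

The step drawn here, read from left to right, is a four-electron ring opening of a 2H-oxete.

Where does the geometry of this step come from? The saddle point and the minima on both sides were optimised at B3LYP-D3(BJ)/def2-SVP, and the other levels in this text are single points on those geometries. How high is the barrier at the level of the geometries, and what is the reaction energy there? Barriers are counted from the reactant at its lowest located minimum; unless something else is named they are given in electronic energy, in the gas phase, at B3LYP-D3(BJ)/def2-SVP. For the opening of the ring in `C[C@@H]1OC=C1c1ncco1`, the calculation finds a barrier of 21.6 kcal/mol in electronic energy above the reactant at its lowest located minimum at B3LYP-D3(BJ)/def2-SVP in the gas phase. For the change from `C[C@@H]1OC=C1c1ncco1` to `C/C=C(/C=O)c1ncco1`, it arrives at a reaction energy in electronic energy between the separate, relaxed molecules of the two sides at B3LYP-D3(BJ)/def2-SVP in the gas phase that comes to -23.7 kcal/mol.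

What happens to these numbers when the functional stays and the basis set changes? The single points for this step carry a barrier of 20.2 kcal/mol in electronic energy above the reactant at its lowest located minimum at B3LYP-D3(BJ)/def2-TZVP//B3LYP-D3(BJ)/def2-SVP in the gas phase. Beside it stands a reaction energy in electronic energy between the separate, relaxed molecules of the two sides at B3LYP-D3(BJ)/def2-TZVP//B3LYP-D3(BJ)/def2-SVP in the gas phase that comes to -23.3 kcal/mol. In electronic energy in the gas phase, the change from B3LYP-D3(BJ)/def2-SVP to B3LYP-D3(BJ)/def2-TZVP//B3LYP-D3(BJ)/def2-SVP lowers the barrier, counted from the reactant at its lowest located minimum, by 1.4 kcal/mol.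

And what happens when that basis set stays and the functional changes? The level to ask next is PBE0-D3(BJ)/def2-TZVP. Its single points for this step carry a barrier of 24.3 kcal/mol in electronic energy above the reactant at its lowest located minimum at PBE0-D3(BJ)/def2-TZVP//B3LYP-D3(BJ)/def2-SVP in the gas phase. Beside it stands a reaction energy in electronic energy between the separate, relaxed molecules of the two sides at PBE0-D3(BJ)/def2-TZVP//B3LYP-D3(BJ)/def2-SVP in the gas phase that comes to -18.2 kcal/mol. In electronic energy in the gas phase, the change from B3LYP-D3(BJ)/def2-SVP to PBE0-D3(BJ)/def2-TZVP//B3LYP-D3(BJ)/def2-SVP raises the barrier, counted from the reactant at its lowest located minimum, by 2.7 kcal/mol.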